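`COC(OC)[C:6]1=[C:5](C(F)(F)F)[N:3](C)[C:2](=[O:9])[C:8]1=O>>COC(OC)[C:6](/[C:5](C(F)(F)F)=[N:3]/C)=[C:8]=O.[C-:2]#[O+:9]`

`CC(=O)N(C)[C:6]1=[C:5](C(F)(F)F)[N:3](C)[C:2](=[O:9])[C:8]1=O>>CC(=O)N(C)[C:6](/[C:5](C(F)(F)F)=[N:3]/C)=[C:8]=O.[C-:2]#[O+:9]`

The pair shown is made of two reactions of a single class: from left to right as drawn, a loss of carbon monoxide from a pyrrole-2,3-dione to an imidoylketene each time.

The single change between the two structures is the group on C6: the dimethoxymethyl member carries a carbon with two methoxy groups there, the acetyl(methyl)amino member a nitrogen with one methyl and one acetyl group. On the left-hand side of each reaction stands one molecule, a five-membered ring of C2, N3, C5, C6 and C8. C2 and C8 are ring carbonyl carbons, N3 bears a methyl group, C5 bears a trifluoromethyl group, and a double bond joins C5 and C6. On the right-hand side stand two molecules: an open chain, and carbon monoxide made of C2 and O9. In both members two bonds break, N3-C2 and C2-C8, and the ring opens. No new pair of atoms is joined. N3-C5 rises to a double bond, which gives the chain its imine end. C8-C6 rises to a double bond, which gives it its ketene end. C6-C5 drops to a single bond, and C2-O9 rises to a triple bond. The changed group stands on C6 on both sides. C6 is itself an atom whose bonds change, and it is next to C8, one end of the broken C2-C8. On the right-hand side, C6 is the carbon between C8 and C5.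

Gas phase and electronic energy are common to the four reaction energies; the four numbers rest on the structures optimised at B3LYP-D3(BJ)/def2-SVP; a difference of 1.0 kcal/mol or less is too close to call; above that, the lower reaction energy is the more negative or less positive one; both reaction energies are defined alike: the difference between the separate, relaxed molecules of the two sides, with the left-hand side subtracted.

The reaction energies at B3LYP-D3(BJ)/def2-SVP are 35.6 kcal/mol (the dimethoxymethyl member) and 39.7 kcal/mol (the acetyl(methyl)amino member); the difference comes to 4.1 kcal/mol, and the lower value belongs to the dimethoxymethyl member.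

At B3LYP-D3(BJ)/def2-TZVP the dimethoxymethyl member shows a reaction energy of 26.6 kcal/mol, the acetyl(methyl)amino member one of 30.3 kcal/mol, so that the dimethoxymethyl member lies 3.7 kcal/mol lower.

The difference, the acetyl(methyl)amino member's reaction energy less the dimethoxymethyl member's, is itself a reaction energy: that of a formal exchange, the acetyl(methyl)amino member's reaction run forwards and the dimethoxymethyl member's run backwards.

As the level changes, the dimethoxymethyl member's reaction energy shifts by -9.0 kcal/mol, the acetyl(methyl)amino member's by -9.4 kcal/mol; the difference was +4.1 kcal/mol and becomes +3.7 kcal/mol: a change of 0.4 kcal/mol.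

In this class, where 202 pairs of 139 reactions are counted, the median shift of a reaction energy is 9.1 kcal/mol in size, the median change of a difference 0.3 kcal/mol; eight in ten differences change by 0.5 kcal/mol or less; a lower member can be named at B3LYP-D3(BJ)/def2-SVP in 150 pairs: at B3LYP-D3(BJ)/def2-TZVP the same member is lower in 143, the other in none, and the call is too close in 7; this pair is part of that count.

If a further pair from the class is to be judged, estimate the difference at B3LYP-D3(BJ)/def2-TZVP by the one at B3LYP-D3(BJ)/def2-SVP; eight times out of ten the two lie within 0.5 kcal/mol; the lower member stays the lower in 143 of 150 pairs that can be ranked; one reaction energy alone shifts by 9.1 kcal/mol in the median, at least double the 0.3 kcal/mol of a difference; whether either level is right in itself, these counts do not say.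

For this pair the rule is off by 0.4 kcal/mol, a miss within the 0.5 kcal/mol that covers eight pairs in ten; the ranking is the same both times: the dimethoxymethyl member lies lower at B3LYP-D3(BJ)/def2-SVP and at B3LYP-D3(BJ)/def2-TZVP.

How often such an estimate holds was counted on some computed cases of the class; for further cases it may hold less often.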